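What barrier and what transition state does this step have, judged from the structures alone and then from the calculation? The forecaster could see the structures, the bonds that change, the level, the medium and what was asked, and it could see no number of the calculation.

The step as drawn is `C1CO[B:9]([CH2:8][CH:7]=[CH2:4])O1.CCC[CH:1]=[O:6]>>CCC[C@@H:1]([CH2:4][CH:7]=[CH2:8])[O:6][B:9]1OCCO1`. As drawn, from left to right, this step is an allylboration of an aldehyde. Partner A is `[CH2:4]=[CH:7][CH2:8][B:9]1OCCO1`, which bears C4, C7, C8 and B9, and partner B is `CCC[CH:1]=[O:6]`, which bears C1 and O6. In partner A the boron atom B9 stands in a five-membered ring with two oxygens and carries a chain of three carbons through C8. That chain ends in the double bond between C7 and C4. Partner B has a propyl chain on C1 and a double bond from C1 to O6. Read from the drawing, C4-C1 forms, B9-O6 forms and C8-B9 breaks. C4-C7 drops to a single bond, C7-C8 rises to a double bond and O6-C1 drops to a single bond. The atoms C1, C4, C7, C8, B9 and O6 thus lie on one closed loop.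

The forecaster pictured a single cyclic transfer of the allyl group from B9 to C1. It reasoned that the two ring oxygens would make B9 only a moderate acceptor, but that the contact between O6 and B9 would develop quickly along the path. It judged that the propyl chain would leave the carbonyl group reactive and that the terminal allyl group would offer no hindrance at C4. The forecaster reasoned that the closed cyclic redistribution of electrons would decide the height of the barrier, and it guessed a figure counted from the complex. The forecaster expected the boron-oxygen contact at the transition state to be clearly bonding and the new carbon-carbon bond to be still long. The forecaster reasoned that this incomplete carbon-carbon bond would place the transition state early on the path.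

The calculation comes next. The level is ωB97M-V/def2-TZVP//B3LYP-D3(BJ)/def2-SVP in the gas phase and the energies are given in electronic energy, unless something else is named; a barrier is counted from the complex of the two partners. By bond order is meant the Wiberg bond order in the IAO basis, by charge the IAO charge, at B3LYP-D3(BJ)/def2-SVP.

Turning to the frontier orbitals of the two partners, the gap from the HOMO of partner A to the LUMO of partner B at B3LYP-D3(BJ)/def2-SVP, 6.0 eV, is smaller than the gap from the HOMO of partner B to the LUMO of partner A at B3LYP-D3(BJ)/def2-SVP, 7.5 eV. The height of the step is the next question, and the calculation gives a barrier in electronic energy above the complex of the two partners at ωB97M-V/def2-TZVP//B3LYP-D3(BJ)/def2-SVP in the gas phase that comes to 12.3 kcal/mol. The blind forecast of 12.0 kcal/mol for the barrier in electronic energy above the complex of the two partners at ωB97M-V/def2-TZVP//B3LYP-D3(BJ)/def2-SVP in the gas phase came out 0.3 kcal/mol too low, which counts as a hit. The whole step has a -31.6 kcal/mol reaction energy in electronic energy between the minima at the two ends of the path at ωB97M-V/def2-TZVP//B3LYP-D3(BJ)/def2-SVP in the gas phase.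

The saddle point itself carries a single imaginary frequency of 220i cm-1. At that point the reacting atoms form a ring of six atoms, and the ring is a chair. Of the stretching of the three forming and breaking bonds in the imaginary mode, C4-C1 makes up 84%.

Now the lengths, bond by bond. The new carbon-carbon bond appears in the product as C4-C1 measuring 1.54 Å at the product end of the path. The optimised saddle structure has C4-C1 measuring 2.30 Å at the transition state. The forecast of 2.25 Å for C4-C1 came out 0.05 Å too short, which counts as a hit. The new boron-oxygen bond appears in the product as B9-O6 measuring 1.35 Å at the product end of the path. The same saddle structure shows B9-O6 measuring 1.56 Å at the transition state. For this contact, the forecast of 1.72 Å for B9-O6 came out 0.16 Å too long. The bond that breaks starts as C8-B9 measuring 1.58 Å at the reactant end of the path and then appears as C8-B9 measuring 1.71 Å at the transition state.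

The charges on the carbonyl group come next. O6 starts with -0.39 e on O6 at the reactant end of the path and then carries -0.30 e on O6 at the transition state. C1 starts with 0.28 e on C1 at the reactant end of the path and then carries 0.23 e on C1 at the transition state.

How far have the bonds come at the saddle point? Inside the allyl chain, the computed structure has C4-C7 with a bond order of 1.62 and C7-C8 with a bond order of 1.19. The bond order of B9-O6 at the transition state, 0.68, is larger than that of C4-C1, 0.28. Along the path C8-B9 lags behind B9-O6, and the path runs in two stages through a single transition state, with no minimum between them. C4-C1 has made 28% of its change in bond order at the transition state, and B9-O6 has made 58% of its change in bond order. C8-B9 has made 26% of its change in bond order. On average the three forming and breaking bonds stand at 37% of their change in bond order. On the position of the transition state, the blind forecast that the transition state would be early holds: this is an early transition state.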